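What sits on and next to the reacting atoms? In `CCOC(=O)[C:9](=[O:8])[CH:2]=[C:7]=[O:6]` an ethyl ester group stands on C9, which also bears O8 as a ketone oxygen; C9 is bonded to C2, which carries one hydrogen, and C2 to C7, the ketene carbon, which carries O6. In `[CH2:10]=[O:4]`, formaldehyde, C10 bears two hydrogens and O4 as its carbonyl oxygen. The product is `CCOC(=O)[C:9]1=[CH:2][C:7](=[O:6])[O:4][CH2:10][O:8]1`.

As drawn, from left to right, this step is a [4+2] cycloaddition of an alpha-oxoketene with a carbonyl compound to a 1,3-dioxin-4-one.

Which bonds are new? Two bonds form: O8-C10 and C7-O4. They join the two molecules into a six-membered ring, which runs through C9, C2, C7, O4, C10 and O8.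

Which bonds are gone? No atom leaves its partner. Three double bonds are lost as such: O8-C9 drops to a single bond, C2-C7 drops to a single bond, and C10-O4 drops to a single bond. C9-C2 rises to a double bond.

What has each carbon become? C10 is a methylene group between the ring oxygens O4 and O8. C7 is a carbonyl carbon bonded to O4 and O6. C9 is an alkene carbon bearing O8 and the ester group.

By reaction energy is meant the difference between the separate, relaxed molecules of the two sides; both levels are run on one set of geometries, from B3LYP-D3(BJ)/def2-SVP; electronic energies in the gas phase are used throughout. For this step the calculation gives a reaction energy of -33.0 kcal/mol at B3LYP-D3(BJ)/def2-SVP and of -26.7 kcal/mol at B3LYP-D3(BJ)/def2-TZVP: the reaction energy shifts by +6.3 kcal/mol. Among the 473 steps counted for this class, shifts run from +6.4 kcal/mol to +9.2 kcal/mol in eight cases of ten, with a median of +7.6 kcal/mol; this step is among those counted and lies under that span. As to a further step of the class, its reaction energy at B3LYP-D3(BJ)/def2-SVP plus 7.6 kcal/mol stands for the one at B3LYP-D3(BJ)/def2-TZVP, usually to within 1.6 kcal/mol (how far that span reaches from its median); such a margin covers the move from one level to the other and says nothing of the error left at the second. For this step the rule yields -33.0 kcal/mol plus 7.6 kcal/mol, that is -25.4 kcal/mol, where B3LYP-D3(BJ)/def2-TZVP gives -26.7 kcal/mol; the difference, 1.3 kcal/mol, is inside the margin; a step beyond the span's end nearer the median can still lie inside the margin, which is the span's longer side.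

How often such an estimate holds was counted on some computed cases of the class; for further cases it may hold less often.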